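`C[O:3][C:7]Cl.C[SiH:4](C)c1cccc(F)c1`

The bonds to be made are C7-Si4 and C7-H4, and the bond to be broken is Si4-H4, all three as drawn in `C[O:3][C:7]Cl.C[SiH:4](C)c1cccc(F)c1>>C[O:3][C@@H:7](Cl)[Si:4](C)(C)c1cccc(F)c1`. The step drawn here, read from left to right, is an insertion of a singlet carbene into the Si-H bond of a hydrosilane.

The reactant side holds two neutral molecules. The carbene `CO[C]Cl` is chloro(methoxy)carbene, labelled `C[O:3][C:7]Cl`, with C7 as its carbene carbon and O3 as its methoxy oxygen. The hydrosilane `C[SiH](C)c1cccc(F)c1` is dimethyl(meta-fluorophenyl)silane, labelled `C[SiH:4](C)c1cccc(F)c1`, and its silicon Si4 bears the hydrogen H4. The product side holds one neutral molecule, `CO[C@@H](Cl)[Si](C)(C)c1cccc(F)c1`, labelled `C[O:3][C@@H:7](Cl)[Si:4](C)(C)c1cccc(F)c1`, in which the carbon C7 joins the two fragments.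

C7 is drawn with two bonds on the reactant side and with four on the product side. Its two new partners, Si4 and H4, were bonded to each other in the hydrosilane. Si4 has four bonds on each side of the step: C7 stands in the product where H4 stands in the hydrosilane. With O3, a chlorine atom, Si4 and H4 attached, C7 bears four different groups in the product. It is a stereocentre, and the drawing specifies one configuration at it.

Both reaction energies are taken between the separate, relaxed molecules of the two sides, the reactant side's energy being taken off the product side's; throughout this class two molecules become one; the level is B3LYP-D3(BJ)/def2-SVP in the gas phase, for geometries and harmonic frequencies too; ideal gases, 1 atm for each species, 298.15 K: so the free energies are defined; the entropy term is the step's change of entropy times minus the temperature, and entropy that is lost gives that term a plus sign. This step has an electronic reaction energy of -67.1 kcal/mol; in free energy it stands at -49.9 kcal/mol: a correction of +17.2 kcal/mol. By itself the entropy term is +13.0 kcal/mol: of two molecules' translation and rotation only one molecule's is left in the product; beside the entropy term stands +4.2 kcal/mol of zero-point energy and thermal enthalpy. Across all classes, over 30,148 computed steps in which two molecules become one (none larger than 28 non-hydrogen atoms), +18.1 kcal/mol is the median correction, and from +16.0 kcal/mol to +19.8 kcal/mol lie four in five; so the rule by the count of molecules reads, for a step of no known class: its electronic reaction energy plus 18.1 kcal/mol, with 2.1 kcal/mol as the margin. The margin is too narrow for some kinds of joining, though, whose correction is only about 15 kcal/mol. Narrowed to this class (41 counted steps) the median correction is +16.6 kcal/mol and four in five fall between +15.4 kcal/mol and +18.3 kcal/mol; the step told here stands inside that range. The class's own rule puts the reaction energy in free energy of a further step of the class at its electronic reaction energy plus 16.6 kcal/mol, margin 1.7 kcal/mol (how far that range reaches from its median: at least four in five of the counted steps stay within that margin); the two margins come from how far the corrections scatter; the error of the level itself is in neither. On this step, by the count of molecules alone, -67.1 kcal/mol plus 18.1 kcal/mol gives -49.0 kcal/mol, which lies 0.9 kcal/mol from the computed -49.9 kcal/mol: inside the count's margin of 2.1 kcal/mol. The class's rule on this step: -67.1 kcal/mol plus 16.6 kcal/mol gives -50.5 kcal/mol, which lies 0.6 kcal/mol from the computed -49.9 kcal/mol, inside the class's margin of 1.7 kcal/mol; here the class's rule comes nearer.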